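By which arrangement of the six reacting atoms does the crotyl aryl ether `C/C=C/COc1ccc(C)cc1` reach its transition state, chair or boat, and what distinguishes the two saddle points?

The labelled reaction `C/[CH:9]=[CH:2]/[CH2:12][O:3][c:13]1[cH:11][cH:4][c:6](C)[cH:8][cH:10]1>>C[C@@H:9]([CH:2]=[CH2:12])[C@@H:11]1[C:13](=[O:3])[CH:10]=[CH:8][C:6](C)=[CH:4]1` sets out the bonds involved. The oxygen O3 links the ring carbon C13 to the methylene carbon C12. C12 is joined to C2, and C2 is doubly bonded to C9, which bears a methyl group. C11 is the ring carbon next to C13. In both paths the bond C11-C9 forms and the bond O3-C12 breaks. In the drawn product C13-O3 rises to a double bond, giving a ketone, and C12-C2 rises to a double bond, giving a terminal vinyl group. C2-C9 drops to a single bond. The benzene ring of the ether becomes a cyclohexadienone, in which C11 is a saturated carbon carrying one hydrogen and the new side chain.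

The bonds are thus the same in both paths, and the fork lies in the shape of the transition state. Both C9 and C11 become stereocentres. The chair path leads to `[CH2:12]=[CH:2][C@H:9](C)[C@H:11]1[CH:4]=[C:6](C)[CH:8]=[CH:10][C:13]1=[O:3]`, the boat path to `[CH2:12]=[CH:2][C@H:9](C)[C@@H:11]1[CH:4]=[C:6](C)C=C[C:13]1=[O:3]`; the two products differ in the configuration at C11 relative to C9 and are diastereomers. Three questions are open. How far apart are the reacting atoms at each saddle point? Which of the two bonds, the one that forms or the one that breaks, has come further? How high is each barrier from the common reactant?

Geometry comes before energy. The optimised chair saddle point has lengths of 2.23 Å for C11-C9 and 2.20 Å for O3-C12 at the chair transition state. Its boat counterpart shows lengths of 2.31 Å for C11-C9 and 2.32 Å for O3-C12 at the boat transition state. For any statement on progress a convention is needed: by bond order is meant the Wiberg bond order in the IAO basis, by charge the IAO charge, at B3LYP-D3(BJ)/def2-SVP. On that measure, O3-C12 is further along than C11-C9 at the chair transition state. Likewise, at the boat transition state, O3-C12 is further along than C11-C9. As to the position along the path, the transition state is central in both paths. The distribution of charge is also a shared feature: the two paths are about the same in the charge on C11, the charge on O3, the charge on C12 and the charge on C9, all at the transition state.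

Now the energies, under one convention: what follows is electronic energy at ωB97M-V/def2-TZVP on geometries from B3LYP-D3(BJ)/def2-SVP in the gas phase wherever nothing else is named, with each barrier counted from the reactant at its lowest located minimum. The two products are compared before the barriers: the reaction energy in electronic energy between the separate, relaxed molecules of the two sides at ωB97M-V/def2-TZVP//B3LYP-D3(BJ)/def2-SVP in the gas phase on the boat path, 10.1 kcal/mol, and that on the chair path, 9.4 kcal/mol, are about the same. For the barriers themselves the calculation finds that going from the boat path to the chair path lowers the barrier in electronic energy above the reactant at its lowest located minimum at ωB97M-V/def2-TZVP//B3LYP-D3(BJ)/def2-SVP in the gas phase by 3.2 kcal/mol, from 43.1 kcal/mol to 39.9 kcal/mol. On this count, the chair path is favoured over the boat path, of the paths computed. At the level of the geometries themselves, the barrier in electronic energy above the reactant at its lowest located minimum at B3LYP-D3(BJ)/def2-SVP in the gas phase on the boat path, 36.0 kcal/mol, is higher than that on the chair path, 33.9 kcal/mol.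

What remains is the difference between the two saddle points, taken one bond at a time. For the bond between the two carbon atoms, C11-C9 at the boat transition state, 2.31 Å, is longer than that bond at the chair transition state, 2.23 Å. For the bond to oxygen, O3-C12 at the boat transition state, 2.32 Å, is longer than that bond at the chair transition state, 2.20 Å. Does the O3-C12 distance at the transition state go along with the barrier in this pair? In this pair the lower barrier in electronic energy above the reactant at its lowest located minimum at ωB97M-V/def2-TZVP//B3LYP-D3(BJ)/def2-SVP in the gas phase goes with the shorter O3-C12 distance at the transition state.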